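Reacting atoms first, as drawn in `C[Se@@:5](=[O:9])[C@@:1](C)(C=O)[CH3:2]>>C[Se:5][OH:9].C[C:1](C=O)=[CH2:2]`: C1 carries a methyl group and an aldehyde group besides C2 and Se5, C2 is a methyl carbon holding H2 and two further hydrogens, and Se5 carries a methyl group and the doubly bonded O9. As drawn, from left to right, this step is a selenoxide syn elimination. The left side is one molecule, `C[Se@@](=O)C(C)(C)C=O`, a selenoxide with its selenium on C1. The right side is two molecules. `C[Se:5][OH:9]` is a selenium compound: a methyl group on Se5, and O9 on Se5 with the former H2 on O9. `[CH2:2]=[C:1](C)C=O` is an unsaturated aldehyde: a methylene end C2 double-bonded to C1, which bears the methyl and aldehyde groups. New on the product side is H2-O9. Gone are C2-H2 and C1-Se5. H2 passes from C2 to O9. C2-C1 rises to a double bond, and Se5-O9 drops to a single bond. The geometries come from B3LYP-D3(BJ)/def2-SVP and stay the same at both levels; reaction energies are differences between the separate, relaxed molecules of the two sides; the energies are electronic, in the gas phase. From M06-2X/def2-TZVP to ωB97M-V/def2-TZVP this step's reaction energy goes from -1.7 kcal/mol to -1.2 kcal/mol; the shift is +0.5 kcal/mol. For this class (99 counted steps), the median shift is +1.0 kcal/mol and eight of ten fall between +0.6 kcal/mol and +1.4 kcal/mol; among those counted, this step lies under that span. As to a further step of the class, the estimate of the reaction energy at ωB97M-V/def2-TZVP is the value at M06-2X/def2-TZVP plus 1.0 kcal/mol; the margin is 0.4 kcal/mol, that span's farthest reach from its median; such a margin covers the move from one level to the other and says nothing of the error left at the second. Applied to this step, the rule turns -1.7 kcal/mol into -0.7 kcal/mol (plus 1.0 kcal/mol); the value computed at ωB97M-V/def2-TZVP is -1.2 kcal/mol; 0.5 kcal/mol apart, outside the margin.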